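Our step on the board is `Clc1ccc([C:3]([O:8][CH2:9][CH:1]=[CH2:6])=[NH:7])cc1>>Clc1ccc([C:3](=[O:8])[NH:7][CH2:6][CH:1]=[CH2:9])cc1`. On the left, C3 carries the chlorophenyl ring, the oxygen O8 and the nitrogen N7, which bears one hydrogen. O8 is joined to the methylene carbon C9, C9 to C1, and C1 is doubly bonded to the terminal methylene C6. On the right, N7 holds the allyl chain through C6, and C3 holds a carbonyl oxygen. So the bond N7-C6 forms and the bond O8-C9 breaks. C3-O8 rises to a double bond, N7-C3 drops to a single bond, C9-C1 rises to a double bond and C1-C6 drops to a single bond.

As drawn, from left to right, this step is a [3,3]-sigmatropic rearrangement of an allylic imidate to an amide (the Overman type).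

How high is the climb, and how far down does the step go? A blind forecast comes first. The forecaster reasoned that the amide should be more stable than the imidate because its carbonyl group would be stronger than the imine. The forecaster expected the step to run downhill. The forecaster thought the compact chair ring would demand heavy reorganisation of the bonds. It reasoned that the polarised imidate and the release of energy would ease the climb.

Now we turn to the numbers. Here the level is ωB97M-V/def2-TZVP//B3LYP-D3(BJ)/def2-SVP in the gas phase, energies are told in electronic energy and a barrier is measured from the reactant at its lowest located minimum, save where something else is named. The path computed for this step runs through the chair saddle point. The saddle point sits at a barrier of 40.3 kcal/mol in electronic energy above the reactant at its lowest located minimum at ωB97M-V/def2-TZVP//B3LYP-D3(BJ)/def2-SVP in the gas phase. The blind forecast of 30.0 kcal/mol for the barrier in electronic energy above the reactant at its lowest located minimum at ωB97M-V/def2-TZVP//B3LYP-D3(BJ)/def2-SVP in the gas phase was 10.3 kcal/mol too low.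

We go on through the kinds of energy. Next on the board comes a barrier of 39.3 kcal/mol in electronic energy with zero-point energy above the reactant at its lowest located minimum at ωB97M-V/def2-TZVP//B3LYP-D3(BJ)/def2-SVP in the gas phase. The enthalpy of activation is the heat content of the saddle point minus that of the reactant, with zero-point and thermal energy included. For our saddle point we write a barrier of 38.7 kcal/mol in enthalpy above the reactant at its lowest located minimum at ωB97M-V/def2-TZVP//B3LYP-D3(BJ)/def2-SVP in the gas phase. Then comes a barrier of 40.2 kcal/mol in free energy (harmonic, 1 atm) above the reactant at its lowest located minimum at ωB97M-V/def2-TZVP//B3LYP-D3(BJ)/def2-SVP in the gas phase. Beside it we put a barrier of 40.2 kcal/mol in free energy (harmonic, 1 M) above the reactant at its lowest located minimum at ωB97M-V/def2-TZVP//B3LYP-D3(BJ)/def2-SVP in the gas phase. The treatment of low modes gives us a barrier of 40.0 kcal/mol in free energy (low modes after Grimme, 1 atm) above the reactant at its lowest located minimum at ωB97M-V/def2-TZVP//B3LYP-D3(BJ)/def2-SVP in the gas phase, and then a barrier of 40.0 kcal/mol in free energy (low modes after Grimme, 1 M) above the reactant at its lowest located minimum at ωB97M-V/def2-TZVP//B3LYP-D3(BJ)/def2-SVP in the gas phase.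

We come to the level of theory. Keeping the structures of the saddle point and of the minima on both sides as B3LYP-D3(BJ)/def2-SVP gave them, the barrier in electronic energy above the reactant at its lowest located minimum in the gas phase is 35.4 kcal/mol at B3LYP-D3(BJ)/def2-SVP, 41.2 kcal/mol at M06-2X/6-311+G(d,p), 41.8 kcal/mol at M06-2X/def2-TZVP, 38.2 kcal/mol at PBE0-D3(BJ)/def2-SVP and 40.3 kcal/mol at ωB97M-V/def2-TZVP. We take the shifts one at a time. To begin with, in electronic energy in the gas phase, the change from B3LYP-D3(BJ)/def2-SVP to M06-2X/6-311+G(d,p)//B3LYP-D3(BJ)/def2-SVP raises the barrier, counted from the reactant at its lowest located minimum, by 5.8 kcal/mol. Next, in electronic energy in the gas phase, the change from B3LYP-D3(BJ)/def2-SVP to M06-2X/def2-TZVP//B3LYP-D3(BJ)/def2-SVP raises the barrier, counted from the reactant at its lowest located minimum, by 6.4 kcal/mol. And for the last of them, in electronic energy in the gas phase, the change from B3LYP-D3(BJ)/def2-SVP to PBE0-D3(BJ)/def2-SVP//B3LYP-D3(BJ)/def2-SVP raises the barrier, counted from the reactant at its lowest located minimum, by 2.8 kcal/mol.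

A continuum comes in at the end. At B3LYP-D3(BJ)/def2-SVP, in electronic energy, a conductor-like polarizable continuum model of toluene in place of the gas phase lowers the barrier, counted from the reactant at its lowest located minimum, by 1.3 kcal/mol. In the same way, at B3LYP-D3(BJ)/def2-SVP, in electronic energy, the SMD (solvation model based on density) continuum model of toluene in place of the gas phase lowers the barrier, counted from the reactant at its lowest located minimum, by 1.2 kcal/mol. Turning to the other medium, at B3LYP-D3(BJ)/def2-SVP, in electronic energy, a conductor-like polarizable continuum model of acetonitrile in place of the gas phase lowers the barrier, counted from the reactant at its lowest located minimum, by 2.5 kcal/mol. Likewise, at B3LYP-D3(BJ)/def2-SVP, in electronic energy, the SMD (solvation model based on density) continuum model of acetonitrile in place of the gas phase lowers the barrier, counted from the reactant at its lowest located minimum, by 2.5 kcal/mol.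

That leaves the place where the step leads. Our step has a reaction energy that comes to -24.3 kcal/mol in electronic energy between the minima at the two ends of the path at ωB97M-V/def2-TZVP//B3LYP-D3(BJ)/def2-SVP in the gas phase. The geometry's own level gives a reaction energy that comes to -27.6 kcal/mol in electronic energy between the minima at the two ends of the path at B3LYP-D3(BJ)/def2-SVP in the gas phase. The step also shows a reaction energy that comes to -17.0 kcal/mol in electronic energy between the reactant and the product, each at its lowest located minimum at ωB97M-V/def2-TZVP//B3LYP-D3(BJ)/def2-SVP in the gas phase. The blind forecast of -20.0 kcal/mol for the reaction energy in electronic energy between the reactant and the product, each at its lowest located minimum at ωB97M-V/def2-TZVP//B3LYP-D3(BJ)/def2-SVP in the gas phase was 3.0 kcal/mol too low.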